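Which bonds have to be made and broken, and between which labelled atoms, in `C[Si:1](C)(C)[N:6]1CC[C:5]1=[O:9]>>C[Si:1](C)(C)[O:9][C:5]1=[N:6]CC1`?

As drawn, from left to right, this step is a 1,3-shift of a silyl group from nitrogen to oxygen.

Si1-O9 is the bond that forms, and Si1-N6 is the bond that breaks. That makes one bond formed and one broken. N6 and O9 are both bonded to C5, so the silicon passes between two atoms that share one neighbour.

What is the molecule at the start? The reactant is a four-membered lactam. Its ring holds one nitrogen, one carbonyl carbon and two methylene carbons, and a trimethylsilyl group stands on the nitrogen. In the labels, the silicon is Si1, the nitrogen N6, the carbonyl carbon C5 and the carbonyl oxygen O9. O9 is bonded to C5 alone, by a double bond. N6 has three neighbours: Si1, C5 and a ring methylene group. C5 also has three: N6, O9 and the other ring methylene group.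

What is the molecule at the end? The product is an isomer of the reactant and again has a four-membered ring, now with a carbon-nitrogen double bond in it. The trimethylsilyl group stands on the oxygen, which makes this a cyclic silyl imidate. Si1 is bonded to O9, and O9 to C5. N6 has two neighbours: C5 and a ring methylene group.

What happens to the bonds between the three central atoms? N6-C5 rises to a double bond, and C5-O9 drops to a single bond. Both of these bonds are present on each side of the arrow, and only their order differs.

Which groups sit on the reacting atoms or next to them? Si1 carries three methyl groups on both sides of the arrow. C5 and N6 each carry one ring methylene group, and these two methylene groups are bonded to each other. Each of them bears two hydrogens. The reactant and the product are both neutral, as drawn.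

Energies are electronic, at B3LYP-D3(BJ)/def2-SVP in the gas phase, counted from the minimum at the reactant end of the path; how far a bond has come means the share made of its change in Wiberg bond order between the path's two ends. 38.8 kcal/mol is the barrier, +12.4 kcal/mol the reaction energy. The saddle point in numbers: Si1-O9 2.06 Å (bond order 0.37) and Si1-N6 2.16 Å (bond order 0.41).

51%: so far, on the mean, the two forming and breaking bonds have come at the saddle point; over 46 steps of the class, computed alike, the median is 51%, and the middle eight tenths run from 48% to 55%: this step lies inside that span. These steps split at their median reaction energy, +9.2 kcal/mol: the less uphill half has its saddle points at a median of 49%, the other half at 53%: in this class the bonds have come less far at the saddle points of the less uphill steps; this step is of the more uphill half. Beside two other classes computed alike, from the most downhill on, each with its median reaction energy and the median of how far the bonds have come at its saddle points: 274 steps of the kind a retro-Diels-Alder loss of dinitrogen from a 3,6-dihydropyridazine to a diene: -31.5 kcal/mol, 38%; 251 steps of the kind a [2+2] cycloaddition of two ketenes to a 4-alkylidene beta-lactone (the diketene type): -30.8 kcal/mol, 33%; this step's own class, 46 steps: +9.2 kcal/mol, 51%.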